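How far along its path does the saddle point of the step below lie, and where does that place the step among others of its class?

The reactant `CC(C)(C)/[CH:3]=[CH:4]\[CH2:6][N:1]=[N+:9]=[N-:5]` carries a tert-butyl group on C3, one of its two alkene carbons, and C3 has one hydrogen as well. The other alkene carbon, C4, bears one hydrogen and the methylene carbon C6. C6 holds the azide group through N1, and the chain of nitrogens runs N1, N9, N5, with N9 formally positive and the terminal N5 formally negative. The double bond between C3 and C4 is drawn cis: the tert-butyl group and C6 stand on the same side of it.

The product `CC(C)(C)[C@H:3]([CH:4]=[CH2:6])[N:5]=[N+:9]=[N-:1]` has the tert-butyl group on C3 still, but C3 now holds the azide group through N5, along with one hydrogen and C4. C3 thus bears four different groups and is drawn with a defined configuration. C4 bears one hydrogen, and C6 is a terminal methylene group with two hydrogens.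

The step drawn here, read from left to right, is a [3,3]-sigmatropic shift of an allylic azide (Winstein rearrangement).

The two drawings give the account of the step. N5-C3 forms: the nitrogen that is terminal in the reactant is the one bound to carbon in the product. N1-C6 breaks: the nitrogen bound to carbon in the reactant is terminal in the product, and the formal negative charge drawn on N5 in the reactant stands on N1 in the product. N9 is the central nitrogen on both sides, drawn with a double bond to each neighbour and with its formal positive charge.

In the carbon chain, C6-C4 rises to a double bond and C4-C3 drops to a single bond, all in the same step. The azide group thus stands on the carbon at one end of the three-carbon chain in the reactant and on the carbon at the other end in the product. Reactant and product are isomers: no atom enters and none leaves. The quaternary carbon of the tert-butyl group, with its three methyl groups, is bonded to C3 on both sides, and none of its bonds is among those drawn as forming or breaking.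

A bond's progress is the share made of its change in Wiberg bond order from end to end of the path; the energies, electronic, in the gas phase, at B3LYP-D3(BJ)/def2-SVP, count from the minimum at the reactant end of the path. The barrier comes to 24.3 kcal/mol, the reaction energy to -3.2 kcal/mol. The saddle point in numbers: N5-C3 2.15 Å (bond order 0.33) and N1-C6 2.10 Å (bond order 0.36). At the saddle point the two forming and breaking bonds have come 48% of their way on the mean; its class, 72 steps computed alike, has a median of 52%, with eight of ten from 49% to 54%: this step lies at the lower edge of that span, within a point of its end. These steps split at their median reaction energy, +3.5 kcal/mol: the less uphill half has its saddle points at a median of 50%, the other half at 54%: in this class the bonds have come less far at the saddle points of the less uphill steps; this step is of the less uphill half. Its class beside two others computed alike, in the order of their median reaction energies; each gives that median and the median of how far the bonds have come at the saddle points: 69 steps of the kind a 1,3-dipolar cycloaddition of a nitrile oxide to a nitrile: -52.6 kcal/mol, 21%; 195 steps of the kind a rearrangement of an isocyanide to a nitrile: -19.3 kcal/mol, 61%; this step's own class, 72 steps: +3.5 kcal/mol, 52%. In 0 of every 100 steps of this step's class the bond that stands in N5-C3's place is further along at the saddle point than the one in N1-C6's, in 90 the other way round; in 10 the two are level or no call can be made; in this step N1-C6 is the further along. Within 3 points of the median of this step's class: there lie eight of ten or more of its steps, and so much a next step of the class has to allow for; less far the less uphill that next step is.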